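`CCC[CH2:6][OH:1].C/[N:2]=[CH:7]/CC(F)(F)F`

How high is the barrier of this step, and which number do I mean when I say "the barrier"?

Start with the drawing. On the left, C6 carries a propyl chain, the oxygen O1 with its hydrogen H1, and the hydrogen H6. In the other molecule, N2 carries a methyl group and is double-bonded to C7, and C7 carries a methylene that ends in the trifluoromethyl group. The reaction as drawn is `CCC[CH2:6][OH:1].C/[N:2]=[CH:7]/CC(F)(F)F>>CCC[CH:6]=[O:1].C[NH:2][CH2:7]CC(F)(F)F`. O1-H1 and H6-C6 break, while H1-N2 and H6-C7 form. C6-O1 rises to a double bond and C7-N2 drops to a single bond. As drawn, from left to right, this step is an uncatalysed transfer of two hydrogens from an alcohol to an imine.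

Before any calculation, a forecaster looked at these structures. The forecaster reasoned that stretching the strong bond between oxygen and hydrogen and the one between carbon and hydrogen at once would be costly in a constrained cyclic arrangement. It expected little charge stabilization. It expected the cyclic arrangement to compensate only in part. The forecaster reasoned that losing two hydrogens from the alcohol would cost energy and that saturating the imine would return a comparable amount. The forecaster reasoned that the electron-poor imine would tip the balance slightly toward the products. The forecaster expected a mildly downhill step.

Now for the numbers: here the level is ωB97M-V/def2-TZVP//B3LYP-D3(BJ)/def2-SVP in the gas phase, energies are told in electronic energy and a barrier is measured from the separated molecules, save where something else is named. The climb comes out as a 30.0 kcal/mol barrier above the separated molecules, in electronic energy at ωB97M-V/def2-TZVP//B3LYP-D3(BJ)/def2-SVP in the gas phase. The blind forecast of 37.0 kcal/mol for the barrier in electronic energy above the separated molecules at ωB97M-V/def2-TZVP//B3LYP-D3(BJ)/def2-SVP in the gas phase was 7.0 kcal/mol too high.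

Let us take the kinds of energy one at a time. With the zero-point term included, the step shows a 28.0 kcal/mol barrier above the separated molecules, in electronic energy with zero-point energy at ωB97M-V/def2-TZVP//B3LYP-D3(BJ)/def2-SVP in the gas phase. The enthalpy of activation is the heat taken up at constant pressure in going from the starting molecules to the saddle point. For this step that quantity is a 27.4 kcal/mol barrier above the separated molecules, in enthalpy at ωB97M-V/def2-TZVP//B3LYP-D3(BJ)/def2-SVP in the gas phase. Free energy brings a 40.2 kcal/mol barrier above the separated molecules, in free energy (harmonic, 1 atm) at ωB97M-V/def2-TZVP//B3LYP-D3(BJ)/def2-SVP in the gas phase. Treating the low modes after Grimme brings a 41.4 kcal/mol barrier above the separated molecules, in free energy (low modes after Grimme, 1 atm) at ωB97M-V/def2-TZVP//B3LYP-D3(BJ)/def2-SVP in the gas phase. The standard state is the last switch, and it yields a 39.5 kcal/mol barrier above the separated molecules, in free energy (low modes after Grimme, 1 M) at ωB97M-V/def2-TZVP//B3LYP-D3(BJ)/def2-SVP in the gas phase. The harmonic treatment at that standard state arrives at a 38.3 kcal/mol barrier above the separated molecules, in free energy (harmonic, 1 M) at ωB97M-V/def2-TZVP//B3LYP-D3(BJ)/def2-SVP in the gas phase.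

So far every count has begun at the separated molecules. The second zero is the complex that the two partners form. This zero brings a 36.6 kcal/mol barrier above the complex of the two partners, in electronic energy at ωB97M-V/def2-TZVP//B3LYP-D3(BJ)/def2-SVP in the gas phase. Its counterpart in free energy is a 35.3 kcal/mol barrier above the complex of the two partners, in free energy (low modes after Grimme, 1 atm) at ωB97M-V/def2-TZVP//B3LYP-D3(BJ)/def2-SVP in the gas phase. Counted from the complex of the two partners the barrier in electronic energy at B3LYP-D3(BJ)/def2-SVP in the gas phase is 10.2 kcal/mol higher than counted from the separated molecules. The depth of the complex is no sharp number here: in a double-zeta basis close partners borrow each other's basis functions, and that lowers both the complex and the transition state by a few kcal/mol against the separated molecules.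

Last comes the place where the step ends. The calculation yields a reaction energy that comes to -2.3 kcal/mol between the minima at the two ends of the path, in electronic energy at ωB97M-V/def2-TZVP//B3LYP-D3(BJ)/def2-SVP in the gas phase. The step carries a reaction energy that comes to -2.5 kcal/mol between the minima at the two ends of the path, in electronic energy at B3LYP-D3(BJ)/def2-SVP in the gas phase. It also comes with a reaction energy that comes to -6.6 kcal/mol between the separate, relaxed molecules of the two sides, in electronic energy at ωB97M-V/def2-TZVP//B3LYP-D3(BJ)/def2-SVP in the gas phase. The blind forecast of -3.0 kcal/mol for the reaction energy in electronic energy between the separate, relaxed molecules of the two sides at ωB97M-V/def2-TZVP//B3LYP-D3(BJ)/def2-SVP in the gas phase was 3.6 kcal/mol too high.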